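Let us put the step on the board: `O=C1[C:5](=[CH2:1])[C@@H]([C@]2(C)[C@H](C(C)(C)CCC2)C1)CC=O.F[C:7](F)F>>[CH2:1]([C:5]1C(C[C@@H]2[C@](CCCC2(C)C)([C@H]1CC=O)C)=O)[C:7](F)(F)F`. C1 is a methylene carbon with two hydrogens, doubly bonded to the ring carbon C5. C5 has a ketone carbonyl on one side, and on the other a ring carbon that bears the side chain with the aldehyde group. C7 carries three fluorines, has no other neighbour, and is drawn with the unpaired electron. In kind, the step is an addition of a carbon radical at the unsubstituted end of an alkene that bears a carbonyl group. As drawn, C1-C7 forms and C1-C5 becomes a single bond. The ketone, the aldehyde and the three carbon-fluorine bonds appear on both sides of the arrow, and in the product the unpaired electron is drawn on C5, next to the ketone carbonyl.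

So what do we want to know? How close are C1 and C7 at the saddle point? How far has C1-C5 stretched there? How high is the barrier, and where does the step finish?

The saddle point has C1-C7 measuring 2.57 Å at the saddle, and beside it a C1-C5 distance of 1.34 Å at the saddle point. For comparison, the reactant has C1-C5 of length 1.33 Å at the start of the path. On the other side of the arrow, the product has C1-C5 measuring 1.50 Å at the product end and a C1-C7 distance of 1.51 Å at the end of the path.

Now we turn to the energies. For these, the zero is the complex of the two partners, with gas-phase electronic energy. Both energies and geometries were produced by OrbMol v2, which is a neural network potential. How high is the climb? The calculation gives the addition a 1.1 kcal/mol barrier. And where does the step finish? For the substrate and the trifluoromethyl radical, we have a -49.4 kcal/mol reaction energy from the first minimum to the last. One arrangement and conformer of the partners was followed, and a lower one is not ruled out. The potential imitates ωB97M-V with def2-TZVPD.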